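`CC(C)[C@:7]1(C)[O:9][O:3][O:1][CH2:5]1`

The bonds to be made and broken, C7-C5, O3-O1, C7-O9 and O1-C5, are those of `CC(C)[C@:7]1(C)[O:9][O:3][O:1][CH2:5]1>>[O:1]=[CH2:5].CC(C)/[C:7](C)=[O+:9]/[O-:3]`. The step drawn here, read from left to right, is a cycloreversion of a primary ozonide to a carbonyl oxide and a carbonyl compound.

The reactant `CC(C)[C@:7]1(C)[O:9][O:3][O:1][CH2:5]1` is a single neutral molecule with one five-membered ring, which runs from C7 through O9, O3, O1 and C5 and back to C7. The three oxygen atoms O9, O3 and O1 lie in sequence, and the two ring carbons, C7 and C5, are directly bonded to each other. C5 is a methylene carbon: beside its two hydrogens it bears O1 and C7. C7 carries no hydrogen: it bears a methyl group, an isopropyl group, O9 and C5, and it is drawn as a stereocentre.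

The ring is cut in two places. C7-C5 breaks between the carbons, and O3-O1 breaks within the oxygen chain. These two cuts divide the five ring atoms into a fragment of two atoms, C5 and O1, and a fragment of three, C7, O9 and O3. No pair of atoms that is unbonded in the reactant is bonded in the products.

The two-atom fragment is formaldehyde, `[CH2:5]=[O:1]`: O1-C5 rises to a double bond, and C5 keeps its two hydrogens. The three-atom fragment is the carbonyl oxide `C/[C:7](=[O+:9]\[O-:3])C(C)C`: C7-O9 rises to a double bond, C7 keeps its methyl and isopropyl groups, O9 bears a formal positive charge, and O3 is a terminal oxygen with a formal negative charge.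

Counted from the reactant at its lowest located minimum; in this class one molecule passes through the saddle point; all at B3LYP-D3(BJ)/def2-SVP in the gas phase, the geometries and harmonic frequencies too. Zero-point energy is what a molecule's vibrations keep at absolute zero; a barrier takes in its change from starting point to saddle point. 15.1 kcal/mol in electronic energy, 13.2 kcal/mol with zero-point energy: a correction of -1.9 kcal/mol. 32 reactions counted for the class: a median correction of -2.0 kcal/mol, four in five between -2.3 kcal/mol and -1.8 kcal/mol. Among these reactions a correction of -2.0 kcal/mol brought the electronic barrier to the one with zero-point energy, within a margin of 0.3 kcal/mol, in at least four cases in five. Here: 13.1 kcal/mol with the median correction, 13.2 kcal/mol by the calculation: 0.1 kcal/mol apart, inside the margin.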